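The forecaster thought at once of a skeletal shift when it saw the two structures. I follow that thought and start from what is drawn. The reactant is `[H]/N=[C:1]1\[C:5](N)=[CH:6]N[C:7]1=C`. It holds a five-membered ring made of C1, C5, C6, the ring nitrogen and C7. C7 carries the exocyclic methylene group. C1 carries the imine nitrogen. C5 carries the amino group. The product is `C=[C:7]1N[CH:6]1[C:5](N)=[C:1]=N`. There C7, the ring nitrogen and C6 make a three-membered ring, and C5 and C1 hang outside it as a chain that ends in nitrogen.

I commit to the bond changes. C1-C7 breaks. C7-C6 forms. The reacting atoms C1, C5, C6 and C7 form a ring of four atoms at the saddle point.

Now the forecast. The forecaster reasoned that a delocalized five-membered ring would be traded for a small ring with an exocyclic double bond plus a cumulated chain. It reasoned that this trade should cost much energy. The forecaster concluded that the transition state should therefore look like the product, and that it would be late. It expected the breaking bond to be long already and the forming bond to be some way toward its final value. The forecaster argued that a migrating carbon of this kind would find little stabilization over the conjugated framework. It thought the amino group and the imine could help the developing chain only in part. On the barrier it guessed a high value, because it expected the cost of building the small ring to outweigh that help.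

Next I turn to geometry. I ask how long the two bonds are at the saddle point. The calculation gives 1.63 Å for C7-C6 and 1.96 Å for C1-C7 at the transition state. For reference, the calculation puts C1-C7 measuring 1.50 Å at the reactant end of the path, and it puts C7-C6 measuring 1.45 Å at the product end of the path.

How far have the bonds changed? A convention comes before the answer: by bond order is meant the Wiberg bond order in the IAO basis, by charge the IAO charge, at B3LYP-D3(BJ)/def2-SVP. By that count C7-C6 has made 68% of its change in bond order at the transition state, and C1-C7 has made 57% of its change in bond order. As an average, the two forming and breaking bonds have made 63% of their change in bond order on average. As for the course of events, along the path the bonds change in one stage.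

Now I need energies. The convention: what follows is electronic energy at M06-2X/def2-TZVP on geometries from B3LYP-D3(BJ)/def2-SVP in the gas phase wherever nothing else is named, with each barrier counted from the minimum at the reactant end of the path. How high is the climb? The calculation gives a barrier of 93.7 kcal/mol in electronic energy above the minimum at the reactant end of the path at M06-2X/def2-TZVP//B3LYP-D3(BJ)/def2-SVP in the gas phase. What does the whole step cost? The calculation gives a reaction energy of 51.5 kcal/mol in electronic energy between the minima at the two ends of the path at M06-2X/def2-TZVP//B3LYP-D3(BJ)/def2-SVP in the gas phase.

I go through the guesses one at a time. On the position of the saddle point: the blind forecast that the transition state would be late holds: the transition state is late. On one bond length: the blind forecast of 1.92 Å for C7-C6 at the transition state came out 0.29 Å too long. On the other bond length: the forecast of 2.15 Å for C1-C7 came out 0.19 Å too long. On the height of the climb: the blind forecast of 57.0 kcal/mol for the barrier in electronic energy above the minimum at the reactant end of the path at M06-2X/def2-TZVP//B3LYP-D3(BJ)/def2-SVP in the gas phase came out 36.7 kcal/mol too low.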